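The forecaster pictured a ring at first sight of the drawing on our board: `Cc1ccc([CH2:6][S:2][S@@:8](C(C)C)=[O:4])cc1>>Cc1ccc([CH:6]=[S:2])cc1.CC(C)[S:8][OH:4]`.

The step drawn here, read from left to right, is a syn elimination of a thiosulfinate over five centres, giving a thiocarbonyl compound and a sulfenic acid.

Let us read the drawing slowly before we go on. C6 carries H6 and the methyl-substituted aryl ring, S2 links C6 to S8, and S8 carries O4 and the isopropyl group. H6-O4 forms, H6-C6 breaks, S2-S8 breaks, C6-S2 rises to a double bond and S8-O4 drops to a single bond.

The forecaster reasoned that H6, C6, S2, S8 and O4 could close the ring. The forecaster thought the sulfinyl oxygen would be a good internal base. The forecaster thought the sulfur-sulfur bond would be weak and cheap to stretch. The aryl ring on C6 should make H6 more acidic. It should also stabilize the new carbon-sulfur double bond by conjugation. Those features would help the step along. Against them, the thiocarbonyl product would be a poor sink. A neutral hydrogen transfer across a ring of this size should also carry a cost of its own. From that balance the forecaster inferred a single figure for the barrier.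

For the geometry, the forecaster pictured H6 between C6 and O4 and guessed a length for H6-O4. The forecaster guessed a stretched length for S2-S8 as well. The forecaster judged the transition state central, with breaking and forming both incomplete.

Now we turn to the calculation and keep to one question at a time. How far does H6 travel? At the carbon end we write down H6-C6 at 1.10 Å at the reactant end of the path and H6-C6 at 1.36 Å at the transition state. The oxygen end then has H6-O4 at 0.98 Å at the product end of the path and H6-O4 at 1.25 Å at the transition state. The forecast of 1.35 Å for H6-O4 was 0.10 Å too long, which counts as a hit.

The next bond to ask about is S2-S8. The calculation has S2-S8 at 2.21 Å at the reactant end of the path and S2-S8 at 2.55 Å at the transition state. For this bond, the forecast of 2.70 Å for S2-S8 was 0.15 Å too long, which counts as a hit.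

How does the transition state look as a whole? We need a scale for the bonds, and the bond orders are of Wiberg's kind, in the IAO basis and the charges are IAO charges, at B3LYP-D3(BJ)/def2-SVP. Across the ring of five atoms the calculation finds a bond order of 0.44 for H6-O4 at the transition state, a bond order of 0.44 for H6-C6 and a bond order of 0.44 for S2-S8. Around the rest of the ring we have a bond order of 1.30 for C6-S2 and a bond order of 1.11 for S8-O4. The optimised structure also has an angle H6-C6-S2-S8 of 3° at the transition state. As a measure of progress, the three forming and breaking bonds have made 51% of their change in bond order on average at the transition state, and we note a synchronicity of 0.97 at the transition state. The path has a single stage. The blind forecast that the transition state would be central holds: the transition state is central.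

The remaining question is the height of the climb. Here the level is ωB97M-V/def2-TZVP//B3LYP-D3(BJ)/def2-SVP in the gas phase, energies are told in electronic energy and a barrier is measured from the minimum at the reactant end of the path, save where something else is named. Between the two ends of the step we note a 13.3 kcal/mol reaction energy at ωB97M-V/def2-TZVP//B3LYP-D3(BJ)/def2-SVP in the gas phase, in electronic energy, between the minima at the two ends of the path. The climb comes out as a barrier of 24.9 kcal/mol at ωB97M-V/def2-TZVP//B3LYP-D3(BJ)/def2-SVP in the gas phase, in electronic energy, above the minimum at the reactant end of the path. The blind forecast of 28.0 kcal/mol for the barrier in electronic energy above the minimum at the reactant end of the path at ωB97M-V/def2-TZVP//B3LYP-D3(BJ)/def2-SVP in the gas phase was 3.1 kcal/mol too high.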